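`C[C:9](=[S:4])[O:2][c:7]1ccc(-c2ccoc2)cc1`

The bonds to make and break are C7-S4 and C7-O2, in this reaction: `C[C:9](=[S:4])[O:2][c:7]1ccc(-c2ccoc2)cc1>>C[C:9]([S:4][c:7]1ccc(-c2ccoc2)cc1)=[O:2]`. The step drawn here, read from left to right, is a 1,3 shift of an aryl group from oxygen to sulfur in O-aryl thiono compounds.

The starting material is a thiono ester of acetic acid whose single-bonded oxygen carries an aryl group. Its central carbon, C9, holds a methyl group, a double bond to the sulfur S4 and a single bond to the oxygen O2. O2 has two neighbours, C9 and C7, and C7 is a carbon of a benzene ring. S4 has one neighbour, C9. The two ring positions next to C7 carry hydrogen. Across the benzene ring from C7, in the para position, a furan is attached, a five-membered ring with one oxygen, joined through a ring carbon that is not next to that oxygen. No atom in the drawing carries a formal charge. S4 and O2 both hang on C9, and C7 passes from one of them to the other.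

The product `C[C:9](=[O:2])[S:4][c:7]1ccc(-c2ccoc2)cc1` is a thioester: the new bond C7-S4 puts the aryl ring on sulfur, C9-S4 drops to a single bond, O2-C9 rises to a double bond, and O2 is now a carbonyl oxygen with C9 as its one neighbour.

The geometries come from B3LYP-D3(BJ)/def2-SVP; the barriers, electronic energies in the gas phase, count from the reactant at its lowest located minimum. From B3LYP/def2-SVP to B3LYP-D3(BJ)/def2-SVP this step's barrier goes from 42.4 kcal/mol to 42.0 kcal/mol: by -0.4 kcal/mol. In its class the 253 steps computed alike have a median move of -0.2 kcal/mol; eight of ten moves range from -0.5 kcal/mol to +0.3 kcal/mol: this step lies inside that span. The class's median move, -0.2 kcal/mol, is slight, and the allowance is what counts; for a next step computed alike expect the barrier at B3LYP-D3(BJ)/def2-SVP within 0.5 kcal/mol of its barrier at B3LYP/def2-SVP plus the class's median: eight of ten or more of the steps counted came within the allowance. The bare distance between this step's two barriers is 0.4 kcal/mol; adding the median gives 42.2 kcal/mol and leaves 0.2 kcal/mol: within the allowance. The 253 steps counted include this step.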